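Student: How high is the barrier when these two molecules close to a four-membered ring, and what does the transition state look like?

Let me start with what a forecaster had in hand before any number existed. It saw the two drawn reactants, the drawn product, the bonds that change, and the method that was going to be used. It saw no energy, no length, no bond order and no charge. The reaction is `O[C:6](O)=[O:9].C/[CH:4]=[CH:3]\N>>C[CH:4]1[O:9][C:6](O)(O)[CH:3]1N`, and partner A is `C/[CH:4]=[CH:3]\N`, which bears C3 and C4, and partner B is `[O:9]=[C:6](O)O`, which bears C6 and O9. In the drawn structures C3 carries the amino group and C4 carries the methyl group, while C6 carries two hydroxyl groups and is doubly bonded to O9. In the product C3-C6 is a new bond and C4-O9 is a new bond, so a ring of four atoms closes, made of three carbons and one oxygen.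

The forecaster reasoned that the amino group on C3 pushes electron density toward C4, so that C4 should be the nucleophilic end of its molecule. It thought that C6 would be the electrophilic end of the carbonyl group. A comfortable polar route would therefore join the atoms in the other pairing, the forecaster argued. It reasoned that positive charge on C4 would get help from the methyl group alone, and that negative charge on C6 beside two hydroxyl groups would be just as unwelcome. With no stabilised charged intermediate in reach, the forecaster concluded that both bonds would have to close almost in step through an orbitally disfavoured four-centre arrangement, and it expected a high barrier for that. For the geometry the forecaster pictured both new bonds as roughly half made. The carbon-carbon contact should be the longer of the two, it reasoned, because that bond is longer in the product and joins the less well paired atoms. The position of the transition state along the path was expected to be central.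

Now to the calculation, beginning with the geometry. The reacting atoms form a ring of four atoms at the saddle point, and the path has a single stage. The optimised saddle point has C3-C6 measuring 1.93 Å at the transition state. For this carbon-carbon distance, the forecast of 2.05 Å for C3-C6 is 0.12 Å longer than the calculated value and counts as a hit. Across the ring lies C4-O9 measuring 2.02 Å. The forecast of 1.95 Å for C4-O9 is 0.07 Å shorter than the calculated value and counts as a hit. The guess that the carbon-carbon contact would be the longer of the two does not hold, however: it is the shorter.

The next question is how much bonding those distances carry. A word on definitions: bond orders are Wiberg bond orders in the IAO basis and charges are IAO charges, at B3LYP-D3(BJ)/def2-SVP. By that count, C3-C6 stands at 49% of its change in bond order at the transition state, and C4-O9 stands at 29% of its change in bond order. Over both bonds, the two forming bonds have made 39% of their change in bond order on average. As to where that places the saddle point on the path, the blind forecast that the transition state would be central does not hold: the transition state is early.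

That leaves the height you asked about. The convention for it: unless something else is named, an energy here is an electronic energy at M06-2X/def2-TZVP on geometries from B3LYP-D3(BJ)/def2-SVP in the gas phase, and a barrier is counted from the separated molecules. The climb to the four-membered saddle point is a barrier in electronic energy above the separated molecules at M06-2X/def2-TZVP//B3LYP-D3(BJ)/def2-SVP in the gas phase that comes to 62.1 kcal/mol. Set against this number, the blind forecast of 40.0 kcal/mol for the barrier in electronic energy above the separated molecules at M06-2X/def2-TZVP//B3LYP-D3(BJ)/def2-SVP in the gas phase lies 22.1 kcal/mol under the calculated value.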